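A: For `CO[c:8]1[cH:2][cH:1]o[cH:3]1.c1coc([CH:7]=[O:6])n1>>CO[C:8]1=[CH:2][C@H:1]2O[C@@H:3]1[O:6][C@H:7]2c1ncco1`, how far does the barrier depend on the level of theory?

B: Let us begin with the bonds. Two bonds form, C1-C7 and C3-O6, and as drawn none breaks outright. C7-O6 drops to a single bond. C1-C2 drops to a single bond, and so does C8-C3. C2-C8 rises to a double bond. Look at where these atoms sit: C1 and C3 are the two ring carbons beside the ring oxygen, the methoxy group stands on C8, and C7 is the aldehyde carbon, with O6 as its oxygen. In the product, C1, C2, C8, C3, O6 and C7 make up a six-membered ring, and the old ring oxygen bridges C1 and C3. The step drawn here, read from left to right, is a hetero-Diels-Alder reaction of a diene with a heterodienophile.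

The calculation locates the saddle point and the minima on both sides at B3LYP-D3(BJ)/def2-SVP. At that saddle point the reacting atoms form a ring of six atoms, and the shape is endo. Every other level here is a single point on those same geometries. Your question therefore splits in two. What does each further level do to the barrier, and what height does each one give?

One convention for everything below: unless something else is named, an energy here is an electronic energy at B3LYP-D3(BJ)/def2-SVP in the gas phase and a barrier is counted from the separated molecules.

Take the shifts now, level by level. What happens at M06-2X/6-311+G(d,p), where both the functional and the basis set differ from those of the geometry's own level? Set against B3LYP-D3(BJ)/def2-SVP, M06-2X/6-311+G(d,p)//B3LYP-D3(BJ)/def2-SVP moves the barrier, counted from the separated molecules, by 0.9 kcal/mol: the two values count as about the same; both barriers are in electronic energy in the gas phase. And at PBE0-D3(BJ)/def2-SVP, which keeps the basis set of the geometry's own level and changes the functional? Set against B3LYP-D3(BJ)/def2-SVP, PBE0-D3(BJ)/def2-SVP//B3LYP-D3(BJ)/def2-SVP lowers the barrier, counted from the separated molecules, by 3.9 kcal/mol; both barriers are in electronic energy in the gas phase. What of PBE0-D3(BJ)/def2-TZVP, the same functional with another basis set? Set against B3LYP-D3(BJ)/def2-SVP, PBE0-D3(BJ)/def2-TZVP//B3LYP-D3(BJ)/def2-SVP lowers the barrier, counted from the separated molecules, by 1.2 kcal/mol; both barriers are in electronic energy in the gas phase.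

Now the barriers themselves, in the same order, with the geometry's own level at the head. In the calculation, level after level on the same structures (the saddle point and the minima on both sides, from B3LYP-D3(BJ)/def2-SVP), the barrier in electronic energy above the separated molecules in the gas phase reads 18.5 kcal/mol at B3LYP-D3(BJ)/def2-SVP, 19.4 kcal/mol at M06-2X/6-311+G(d,p), 14.6 kcal/mol at PBE0-D3(BJ)/def2-SVP and 17.3 kcal/mol at PBE0-D3(BJ)/def2-TZVP.

Now the reaction energies, again in that order. The geometry's own level gives a 1.3 kcal/mol reaction energy between the separate, relaxed molecules of the two sides, in electronic energy at B3LYP-D3(BJ)/def2-SVP in the gas phase. Next comes a -3.6 kcal/mol reaction energy between the separate, relaxed molecules of the two sides, in electronic energy at M06-2X/6-311+G(d,p)//B3LYP-D3(BJ)/def2-SVP in the gas phase. Then comes a -6.9 kcal/mol reaction energy between the separate, relaxed molecules of the two sides, in electronic energy at PBE0-D3(BJ)/def2-SVP//B3LYP-D3(BJ)/def2-SVP in the gas phase. The series closes with a -4.0 kcal/mol reaction energy between the separate, relaxed molecules of the two sides, in electronic energy at PBE0-D3(BJ)/def2-TZVP//B3LYP-D3(BJ)/def2-SVP in the gas phase.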